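`CC[c:5]1nc[cH:6][n:1][n:2]1.c1coc(C[C:8]#[CH:7])n1`

An ethyl group sits on C5 of `CC[c:5]1nc[cH:6][n:1][n:2]1`, a six-membered ring with three nitrogen atoms, and a hydrogen sits on C6. C5 and C6 stand opposite each other in that ring. C5 is bonded to N2, C6 is bonded to N1, and N1 and N2 are bonded to each other; along the other side, an unlabelled nitrogen and a hydrogen-bearing carbon link C5 to C6. In `c1coc(C[C:8]#[CH:7])n1`, the terminal alkyne carbon C7 bears a hydrogen and C8 bears a methylene group. That methylene carbon joins the alkyne to an oxazole, a five-membered ring, at the ring carbon lying between its oxygen and its nitrogen. The step as drawn is `CC[c:5]1nc[cH:6][n:1][n:2]1.c1coc(C[C:8]#[CH:7])n1>>CC[c:5]1nc[cH:6][c:8](Cc2ncco2)[cH:7]1.[N:1]#[N:2]`. The step drawn here, read from left to right, is a Diels-Alder reaction of a triazine or pyridazine with an alkyne in which dinitrogen leaves in the same kinetic step. From the saddle point the path followed at this level leads down to the aromatic ring and dinitrogen; at the bicyclic adduct's geometry, far below the saddle point, it crosses a nearly flat shelf, falling only a little, without stopping at a minimum: on this path cycloaddition and loss of dinitrogen are one step. Two bonds form, C5-C7 and C6-C8, and these pair the ethyl-bearing carbon with the hydrogen-bearing end of the alkyne and C6 with the alkyne carbon that bears the methylene group. Two bonds break, C5-N2 and N1-C6, and N1 and N2 depart as dinitrogen, a molecule of two atoms joined by a triple bond. What is new in `CC[c:5]1[cH:7][c:8](Cc2ncco2)[cH:6]cn1` is a pyridine ring of five carbons and one nitrogen, with C7 and C8 as neighbouring ring atoms. C5 now bears the ethyl group next to the ring nitrogen, and C8, opposite that nitrogen, bears the methylene link to the oxazole. Gas phase, electronic energies, barriers from the separated molecules; the geometries come from B3LYP-D3(BJ)/def2-SVP. This step's barrier is 17.3 kcal/mol at B3LYP-D3(BJ)/def2-SVP and 21.3 kcal/mol at ωB97M-V/def2-TZVP: it moves by +4.0 kcal/mol. Computed alike, 296 steps of its class show a median move of +4.1 kcal/mol; the middle eight tenths reach from +3.0 kcal/mol to +6.4 kcal/mol: this step lies inside that span. What carries over to a next step computed alike is the barrier at B3LYP-D3(BJ)/def2-SVP plus the class's median, with an allowance of 2.3 kcal/mol, as an estimate of the barrier at ωB97M-V/def2-TZVP: no fewer than eight of ten counted steps lay within the allowance. With no median added, this step's two barriers, 17.3 kcal/mol and 21.3 kcal/mol, are 4.0 kcal/mol apart; the sum with the median, 21.4 kcal/mol, is 0.1 kcal/mol off, within the allowance. This step is one of the 296 steps counted.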